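Which transition state and which barrier carry `C[C:4]1=C[CH:2]1[CH:1]1[C:6](=O)C1(C)C` over into `CC1=CC=CC(C)(C)C1=O`?

Seeing two three-membered rings linked by a single bond, the forecaster judged the driving force to be enormous. The drawn structures give the frame for that judgement. One ring holds C1, the carbonyl carbon C6 and a carbon with two methyl groups. The other ring holds C2, C4 and a third carbon that shares a double bond with C4, and C4 also bears a methyl group. The bond C1-C2 joins the two rings. In the product a single six-membered ring remains. Read around that ring, the atoms are the carbon with two methyl groups, C6, C4, the third carbon of the old unsaturated ring, C2 and C1. The bonds C1-C6 and C2-C4 break, C6-C4 forms, and C1-C2 rises to a double bond. The double bond at C4 stays where it was drawn, and the two methyl groups stay on their carbon.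

From that driving force the forecaster concluded that the transition state would be early. It would resemble the reactant, with the breaking bonds stretched only modestly and the forming bond still long. The forecaster assumed that C2-C4 would give way readily in its small unsaturated ring. That bond should therefore be clearly stretched at the transition state, while the new contact C6-C4 should still be long. For the energy, the forecaster reasoned that four centres reorganizing at once would be poorly aligned, which would cost energy. Against that, the opening of two small rings should keep the barrier below the one that an ordinary skeleton would need.

Now to the calculation. What follows is electronic energy at ωB97M-V/def2-TZVP on geometries from B3LYP-D3(BJ)/def2-SVP in the gas phase wherever nothing else is named, with each barrier counted from the minimum at the reactant end of the path. The overall step comes out with a -78.5 kcal/mol reaction energy in electronic energy between the minima at the two ends of the path at ωB97M-V/def2-TZVP//B3LYP-D3(BJ)/def2-SVP in the gas phase. The climb from the reactant amounts to a 42.1 kcal/mol barrier in electronic energy above the minimum at the reactant end of the path at ωB97M-V/def2-TZVP//B3LYP-D3(BJ)/def2-SVP in the gas phase. The blind forecast of 28.0 kcal/mol for the barrier in electronic energy above the minimum at the reactant end of the path at ωB97M-V/def2-TZVP//B3LYP-D3(BJ)/def2-SVP in the gas phase lies 14.1 kcal/mol under the calculated value.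

The saddle point has a single imaginary frequency of 681i cm-1, and along the path the bonds change in one stage.

Now the forming bond. The calculation locates C6-C4 at 1.48 Å at the product end of the path and C6-C4 at 2.20 Å at the transition state. The forecast of 2.30 Å for C6-C4 is 0.10 Å longer than the calculated value and counts as a hit.

The bond in the unsaturated ring goes from C2-C4 at 1.51 Å at the reactant end of the path to C2-C4 at 1.86 Å at the transition state. As for that stretch, the forecast of 2.00 Å for C2-C4 is 0.14 Å longer than the calculated value and counts as a hit.

In the ketone ring the optimised structures have C1-C6 at 1.47 Å at the reactant end of the path and C1-C6 at 1.59 Å at the transition state. C1-C6 at the transition state, 1.59 Å, is shorter than C2-C4, 1.86 Å.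

Next comes the imaginary mode itself. C6-C4 makes up 47% of the stretching of the three forming and breaking bonds in the imaginary mode, C2-C4 makes up 34% of the stretching of the three forming and breaking bonds in the imaginary mode, and C1-C6 makes up 19% of the stretching of the three forming and breaking bonds in the imaginary mode.

How far the bonds have come needs a definition: the charges are IAO charges and the bond orders are of Wiberg's kind, in the IAO basis, at B3LYP-D3(BJ)/def2-SVP. The saddle structure carries a C6-C4 bond order of 0.29 at the transition state, a C2-C4 bond order of 0.50 and a C1-C6 bond order of 0.73. Between the two old rings stands a C1-C2 bond order of 1.10. Set against the two ends of the path, C6-C4 stands at 27% of its change in bond order, C1-C6 stands at 24% of its change in bond order, and C2-C4 stands at 47% of its change in bond order. The three forming and breaking bonds have made 33% of their change in bond order on average, with a synchronicity of 0.78 at the transition state.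

The blind forecast that the transition state would be early holds: the transition state is early.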